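`C[C@@H:7]1[C:14](=O)[NH:13][CH:11]=[CH:4]1>>C[C:7]1=[C:14]([O-])[NH+:13]=[CH:11][CH2:4]1` is the first reaction, `C[O:9][C:2](=[O:10])[C:8](N)=[C:3](N)N>>C[O:9][C:3](N)(N)[C:8](N)=[C:2]=[O:10]` the second reaction. Between the shift of a hydrogen from one ring carbon to the next in a cyclic amide and the shift of a methoxy group from an ester carbon to a diamino carbon in an open chain, what is the gap between the two barriers in electronic energy, what is it in free energy, and by how much does it move from the one to the other?

The starting molecule of the first reaction is a cyclic amide with a ring of five members: four carbons and one nitrogen. Drawn with its labels it is `C[C@@H:7]1[C:14](=O)[NH:13][CH:11]=[CH:4]1`. C7 is the saturated ring carbon; it bears a methyl group and the hydrogen H7, and it is drawn as a stereocentre. C14 is the carbonyl carbon, with its oxygen outside the ring. N13 is the amide nitrogen and bears one hydrogen. C11 and C4 are the two carbons of the ring's double bond, each with one hydrogen, and C4 closes the ring back to C7.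

H7 moves between neighbours. C7-H7 breaks and C4-H7 forms, and C4 ends as a methylene carbon with two hydrogens. The double bonds move round the ring in the same step. C4-C11 drops to a single bond, C11-N13 rises to a double bond, and C7-C14 rises to a double bond. In the product `C[C:7]1=[C:14]([O-])[NH+:13]=[CH:11][CH2:4]1` the nitrogen, still bearing its hydrogen, is drawn with a positive formal charge, and the former carbonyl oxygen is drawn singly bonded with a negative formal charge. C7 is left with three neighbours, and the stereo mark on it is gone. The ring itself stays closed, and every atom other than H7 keeps its neighbours.

The second reaction starts from an open chain, `C[O:9][C:2](=[O:10])[C:8](N)=[C:3](N)N`. C2 is the carbon of a methyl ester: it holds the carbonyl oxygen O10 and the methoxy oxygen O9, which carries the methyl group. C2 is joined to C8, which bears one amino group. C8 is doubly bonded to C3, and C3 bears two amino groups. The molecule has three amino groups, and apart from the methyl group no carbon bears a hydrogen.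

The methoxy group changes its carbon. C2-O9 breaks and C3-O9 forms, with the methyl group staying on O9. C8-C3 drops to a single bond and C2-C8 rises to a double bond. In the product `C[O:9][C:3](N)(N)[C:8](N)=[C:2]=[O:10]` C3 is a saturated carbon with four single bonds, to O9, to two amino nitrogens and to C8. C2 holds two double bonds in a row, one to C8 and one to O10; the end of the chain is a ketene. Four of the five named atoms form a ring at the transition state, and one bond that changes only in its computed order, C2-O10, lies outside it.

Read side by side, the drawings have several things in common. Each molecule holds a carbonyl group next to a carbon that ends doubly bonded to the carbonyl carbon. Each holds nitrogen, each has a methyl group that takes no part, and in each a single atom or group leaves one carbon and arrives at another while double bonds shift along the skeleton.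

They part in much else. One skeleton is a ring and the other an open chain. The hydrogen goes to the carbon directly joined to the one it left; the methoxy group passes over one carbon that lies between its old place and its new one. The ring product is drawn with two formal charges, the ketene with none. The carbonyl oxygen of the ring amide ends singly bonded, that of the ester stays doubly bonded as drawn. The ring amide has one nitrogen inside the ring, the ester three amino groups on the chain. On the atoms at the changing bonds and on the count of molecules, in the first reaction a hydrogen is among the atoms whose bonds form or break, in the second reaction none is; both start from one molecule and end as one.

The level is ωB97M-V/def2-TZVP on geometries from B3LYP-D3(BJ)/def2-SVP in the gas phase throughout; each barrier is counted from the minimum at the reactant end of the path. A frequency calculation at B3LYP-D3(BJ)/def2-SVP gives the zero-point and thermal terms; the temperature is 298.15 K.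

The barrier of the first reaction, kind by kind, in kcal/mol: 52.4 (electronic energy), 49.4 (with zero-point energy), 49.3 (enthalpy), 49.3 (free energy, harmonic, 1 atm), 49.3 (free energy, low modes after Grimme, 1 M). From electronic energy to free energy, the second reaction's barrier in kcal/mol reads 54.5 (electronic energy), 51.8 (zero-point energy added), 52.0 (enthalpy), 51.7 (free energy, harmonic, 1 atm), 51.7 (free energy, low modes after Grimme, 1 M).

From 1 atm to 1 M neither free-energy barrier moves: in each reaction one species becomes one saddle point. The low modes' treatment after Grimme moves the first reaction's barrier by 0.0 and the second's by 0.0 kcal/mol in the last step, apart from the standard state.

For the hydrogen shift in the ring amide set against the methoxy shift in the ester, the first reaction's barrier less the second's is -2.1 kcal/mol in electronic energy and -2.4 kcal/mol in free energy (low modes after Grimme, 1 M): the gap moves by no more than 1.0 kcal/mol.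

Taking ring amide and amino ester side by side again, zero-point energy shifts the first reaction's barrier by -3.0 and the second's by -2.7 kcal/mol: the two steps are about the same. Counted off the drawings, the ring amide has seven bonds to hydrogen and the amino ester nine; the first reaction has seven modes above 2,500 cm-1 in the reactant and six at the saddle point; the second has nine and nine; in both the first count equals the number of bonds to hydrogen atoms. One bond to hydrogen is exchanged for another in the ring amide, while the nine of the amino ester stay where they are drawn; of the two zero-point steps the modes above 2,500 cm-1 give -4.5 in the first reaction and 0.0 kcal/mol in the second, 4.5 kcal/mol apart, the lower in the first reaction; all other modes together give +1.5 in the first and -2.7 kcal/mol in the second. Set among other computed pairs, this pair's two zero-point steps are about the same; in 79 of 100 pairs of this kind the zero-point step is the lower where a hydrogen is among the atoms whose bonds form or break.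

Hydrogen shifts from carbon to carbon give the frame for the ring amide: the first reaction's zero-point step, -3.0 kcal/mol, lies between the first and the last tenth of the 830 reactions from one molecule, where a hydrogen goes from carbon to carbon: median -3.7, first and last tenth -5.2 and -2.7 kcal/mol. For the methoxy shift across the ester chain, the second reaction's zero-point step, -2.7 kcal/mol, lies between the first and the last tenth of the 2,894 reactions from one molecule with no hydrogen among the atoms whose bonds form or break, whose changing bonds close a ring of four: median -1.9, first and last tenth -3.3 and -0.8 kcal/mol.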